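`C[C@H:4](c1ncco1)[OH:5].C1CC[C:8](=[O:6])C1`

Which of H4-C8, H5-O6, H4-C4 and O5-H5 are made and which are broken in `C[C@H:4](c1ncco1)[OH:5].C1CC[C:8](=[O:6])C1>>C[C:4](c1ncco1)=[O:5].C1CC[CH:8]([OH:6])C1`? The step drawn here, read from left to right, is an uncatalysed transfer of two hydrogens from an alcohol to a carbonyl group.

The two bonds that form are H4-C8 and H5-O6; the two that break are H4-C4 and O5-H5. Two others change their order: C4-O5 rises to a double bond, and C8-O6 drops to a single bond.

What is the alcohol? It is the secondary alcohol `C[C@@H:4]([OH:5])c1ncco1`. Its carbinol carbon, C4, carries four groups as drawn: H4, the hydroxyl oxygen O5 with H5 on it, a methyl group and an oxazole ring. That ring has five atoms, and it is joined to C4 through the ring carbon that stands between its nitrogen and its oxygen. C4 is a stereocentre as drawn.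

What is the carbonyl partner? The ketone `[O:6]=[C:8]1CCCC1` is cyclopentanone. Its carbonyl carbon C8 belongs to a five-membered ring of carbons, bears O6 by a double bond, has two ring methylene groups as neighbours and holds no hydrogen. O6 bears no hydrogen either.

Where do the two hydrogens go? H4 passes from C4 to C8, carbon to carbon. H5 passes from O5 to O6, oxygen to oxygen. Neither molecule carries a formal charge, and no third molecule is drawn.

What is new in the products? The ketone `C[C:4](=[O:5])c1ncco1` has C4 bearing the methyl group, the oxazole ring and a double bond to O5, and its stereocentre is gone. The alcohol `[OH:6][CH:8]1CCCC1` is cyclopentanol: C8 now bears the former H4 and O6, and O6 bears the former H5.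

Electronic energies in the gas phase, barriers from the separated molecules; both levels on geometries from B3LYP-D3(BJ)/def2-SVP.

The barrier of this step: 21.6 kcal/mol at B3LYP-D3(BJ)/def2-SVP; 27.1 kcal/mol at B3LYP-D3(BJ)/def2-TZVP; the move, +5.5 kcal/mol.

For that change the class's median is +5.4 kcal/mol over 38 steps computed alike; eight of ten lie between +4.4 kcal/mol and +6.1 kcal/mol; this step lies inside that span.

A next step of this class computed alike: its barrier at B3LYP-D3(BJ)/def2-SVP plus the class's median, give or take 1.0 kcal/mol, is what to expect at B3LYP-D3(BJ)/def2-TZVP: it held in eight of ten or more of these steps.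

This step's own sum, 27.0 kcal/mol, misses its barrier at B3LYP-D3(BJ)/def2-TZVP by 0.1 kcal/mol: within the allowance.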